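`C[N-:1][N+:6]#[C:2]C(F)(F)F.C[C:9](C)=[CH2:4]>>C[N:1]1[N:6]=[C:2](C(F)(F)F)[C:9](C)(C)[CH2:4]1`

`C[N-:1][N+:6]#[C:2]C(F)(F)F.CO[C:9](C)=[CH2:4]>>CO[C@@:9]1(C)[C:2](C(F)(F)F)=[N:6][N:1](C)[CH2:4]1`

Read from left to right, both reactions drawn here are of one class: each is a 1,3-dipolar cycloaddition of a nitrile imine to an alkene.

The same nitrile imine reacts in the methyl member and in the methoxy member. Its chain of three atoms runs from N1, which bears a methyl group and the formal negative charge, through N6, which bears the formal positive charge, to C2, which bears the trifluoromethyl group and is triply bonded to N6. The alkene also has two features in common across the members: a methylene end, C4, doubly bonded to C9, and one methyl group on C9. In both reactions two new bonds form, C2-C9 and N1-C4, and no bond breaks as drawn. C2-N6 drops to a double bond, and C9-C4 drops to a single bond. The one group that is changed sits on C9: the second substituent there is a methyl group in the methyl member and a methoxy group, attached through its oxygen, in the methoxy member. C9 gains a bond in the reaction, and the changed group stands directly on it. Each product is a neutral five-membered ring of N1, N6, C2, C9 and C4. In the product of the methoxy member, C9 carries four different groups and is drawn with a defined configuration.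

Either member's barrier starts from the separated molecules; two barriers that lie 1.0 kcal/mol or less apart count as too close to call; no structure is optimised anew for either level: the geometries are those of B3LYP-D3(BJ)/def2-SVP; the numbers compared are electronic energies in the gas phase. For the methyl member the barrier at B3LYP-D3(BJ)/def2-SVP is 3.9 kcal/mol, for the methoxy member it is 7.1 kcal/mol, a gap of 3.2 kcal/mol with the methyl member as the lower. At ωB97M-V/def2-TZVP the calculation gives 9.3 kcal/mol for the methyl member and 12.7 kcal/mol for the methoxy member: the two lie 3.4 kcal/mol apart, and the methyl member has the lower barrier. Between B3LYP-D3(BJ)/def2-SVP and ωB97M-V/def2-TZVP the two barriers move by +5.4 kcal/mol (the methyl member) and +5.6 kcal/mol (the methoxy member): the gap (the methoxy member's barrier less the methyl member's) goes from +3.2 kcal/mol to +3.4 kcal/mol and so moves by 0.2 kcal/mol. Across 52 counted pairs of 65 reactions in this class, barriers move by 3.6 kcal/mol in the median, gaps by 0.2 kcal/mol, each taken without its sign; in eight of ten pairs the gap moves by 0.4 kcal/mol at most; among the 33 pairs with a called gap at B3LYP-D3(BJ)/def2-SVP the order is the same at ωB97M-V/def2-TZVP for 32, the other way round for none and too close to call for 1; the count takes in this pair too. Should a further pair of this class come up, take the gap at B3LYP-D3(BJ)/def2-SVP as the estimate of the gap at ωB97M-V/def2-TZVP, usually to within 0.4 kcal/mol; against a gap's 0.2 kcal/mol, a barrier's own median move is 3.6 kcal/mol: twice as much or more; these numbers are on the change of level alone, not on how true either level is. Here the gap moves by 0.2 kcal/mol, which is within the allowance of 0.4 kcal/mol; the order of the two holds, with the methyl member the lower at B3LYP-D3(BJ)/def2-SVP as at ωB97M-V/def2-TZVP.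

How often such an estimate holds was counted on some computed cases of the class; for further cases it may hold less often.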